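`C[C:2]#[N+:7][CH2-:8].CS[C:4](C)=[CH2:9]`

A methyl group sits on C2, and a methylthio group and another methyl group sit on C4, in the reaction `C[C:2]#[N+:7][CH2-:8].CS[C:4](C)=[CH2:9]>>CS[C@@:4]1(C)[CH2:8][N:7]=[C:2](C)[CH2:9]1`.

Take the partner with the nitrogen atom. C2 is triple-bonded to N7, and N7 carries the formal positive charge. N7 also bears C8, a methylene end with the formal negative charge, so the two formal charges stand on neighbouring atoms.

The other partner has its double bond between C4 and C9. C9 is a methylene end with two hydrogens and no other group. C4 holds the sulfur of the methylthio group directly, as well as its methyl group, and it carries no hydrogen.

Two bonds form, C2-C9 and C8-C4. C9-C4 drops to a single bond. C2 joins C9 and C8 joins C4, so the atoms C2, N7, C8, C4 and C9 close a ring.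

The drawn product holds a five-membered ring with one nitrogen atom in it. In that product N7 has a double bond to C2, and the formal charges are gone. C4 keeps its methylthio group and its methyl group, and C2 keeps its methyl group, while C8 and C9 are methylene groups of the ring.

The step drawn here, read from left to right, is a 1,3-dipolar cycloaddition of a nitrile ylide to an alkene.

Now the path itself. The setting, unless another is named: electronic energy, B3LYP-D3(BJ)/def2-SVP, the gas phase; a barrier is measured from the complex of the two partners. The charges are IAO charges and the bond orders are of Wiberg's kind, in the IAO basis.

The atoms to look at are C2 and C9, then C8 and C4, the two pairs that must end up bonded. 26% of the way along the stretch of the path in which the bonds change the electronic energy at B3LYP-D3(BJ)/def2-SVP in the gas phase lies 9.9 kcal/mol above the complex of the two partners; C2-C9 measures 2.56 Å (bond order 0.12), C8-C4 measures 2.81 Å (0.09).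

Where does the transition state lie? The transition state comes at 42% of the stretch of the path in which the bonds change. The path has a single stage.

How high does the transition state stand? The climb comes out as an 11.3 kcal/mol barrier at B3LYP-D3(BJ)/def2-SVP in the gas phase, in electronic energy, above the complex of the two partners. Beside it stands a 12.7 kcal/mol barrier at ωB97M-V/def2-TZVP//B3LYP-D3(BJ)/def2-SVP in the gas phase, in electronic energy, above the complex of the two partners.

How far along are the two forming bonds at the transition state? At the transition state the two forming bonds stand, on average, at 23% of their change in bond order; under 40% counts as early and over 60% as late, so it is early; the per cent of the stretch measures something else, the place on the way.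

How long are C2-C9 and C8-C4 beyond the transition state? 97% of the way along the stretch of the path in which the bonds change the electronic energy at B3LYP-D3(BJ)/def2-SVP in the gas phase lies 42.8 kcal/mol below the complex of the two partners; C2-C9 measures 1.69 Å (bond order 0.93), C8-C4 measures 1.77 Å (0.89).

The point at 97% of that stretch is not the path's end: its energy stands 19.6 kcal/mol above the minimum at the product end of the path. The step has a reaction energy of -62.4 kcal/mol at B3LYP-D3(BJ)/def2-SVP in the gas phase, in electronic energy, between the minima at the two ends of the path. This step's reaction energy is better taken from ωB97M-V/def2-TZVP, which on the same geometries gives -70.9 kcal/mol.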